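`CO[C:1]1=[CH:6][C@H:8](c2ccncc2)[C:2]1=O`

Notes to self: read the drawing before anything else. The reactant is a four-membered ring with a ketone in it. C2 is the carbonyl carbon, and it has two ring neighbours, C1 and C8. C1 carries the methoxy group and is double-bonded to C6. C6 carries one hydrogen and nothing else besides its two ring bonds. C8 carries one hydrogen and a pyridine ring, attached through the carbon opposite the ring nitrogen, and C8 is the stereocentre of the drawing. So the carbonyl carbon has the methoxy-bearing alkene carbon on one side and the pyridine-bearing saturated carbon on the other.

The step as drawn: `CO[C:1]1=[CH:6][C@H:8](c2ccncc2)[C:2]1=O>>CO[C:1](/[CH:6]=[CH:8]/c1ccncc1)=[C:2]=O`.

The step drawn here, read from left to right, is an electrocyclic ring opening of a cyclobutenone to a vinylketene.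

Bond by bond, reading left to right: C2-C8 breaks, and the ring opens. C2-C1 rises to a double bond. C2 keeps its oxygen, which gives a chain of two double bonds running from C1 through C2 to that oxygen. C6-C8 rises to a double bond, drawn trans, with the pyridine ring on C8 and C1 on C6. C1-C6 drops to a single bond. The methoxy group stays on C1 on both sides of the arrow. That makes one bond lost and three bonds changing order.

What the drawing leaves open: how many stages does the path have, where along the bond changes does the transition state lie, and how high is it? And where does the product end lie relative to the reactant end?

Conventions next. Barriers are counted from the minimum at the reactant end of the path; unless something else is named they are given in electronic energy, in the gas phase, at B3LYP-D3(BJ)/def2-SVP. By bond order is meant the Wiberg bond order in the IAO basis, by charge the IAO charge.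

The bond to keep an eye on along the path is C2-C8, the one bond that goes. Start the walk with the distance between those two carbons and the bond order that goes with it. At 25% of the stretch of the path in which the bonds change the electronic energy at B3LYP-D3(BJ)/def2-SVP in the gas phase is 14.7 kcal/mol above the minimum at the reactant end of the path, with C2-C8 at 1.83 Å (bond order 0.73).

The next thing to look for is the place where that same bond passes the middle of its change. C2-C8 is half changed at 50% of the stretch of the path in which the bonds change.

Then the saddle point: where does it sit on that stretch? The transition state lies at 59% of that stretch. Judged by how far the bond changes have come, the transition state is late. As for the count of stages, the path has a single stage.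

How high is that saddle point? The climb comes out as a barrier of 23.6 kcal/mol in electronic energy above the minimum at the reactant end of the path at B3LYP-D3(BJ)/def2-SVP in the gas phase, beside a barrier of 29.2 kcal/mol in electronic energy above the minimum at the reactant end of the path at ωB97M-V/def2-TZVP//B3LYP-D3(BJ)/def2-SVP in the gas phase.

Now back to the molecule at the saddle point, and to the distance between C2 and C8 there. At 59% of the stretch of the path in which the bonds change the electronic energy at B3LYP-D3(BJ)/def2-SVP in the gas phase is 23.6 kcal/mol above the minimum at the reactant end of the path, with C2-C8 at 2.22 Å (bond order 0.36). At 59% of that stretch the path is not yet at its end: the energy there lies 17.0 kcal/mol above the minimum at the product end of the path. This step has a reaction energy of 6.6 kcal/mol in electronic energy between the minima at the two ends of the path at B3LYP-D3(BJ)/def2-SVP in the gas phase.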